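Take the drawing: `c1ccc(-c2nnc(o2)Nc2cc3c(OCCO3)cc2)c(NC[N:6](CCC[CH2:1][Br:8])[C@@H]2N(CCC2)C)n1>>C1CC[C@H]([N+:6]2([CH2:1]CCC2)CNc2ncccc2-c2nnc(Nc3ccc4c(c3)OCCO4)o2)N1C.[Br-:8]`. The forecaster thought at once that N6 would reach round to C1 at the end of its own chain and push out bromide. As drawn, the step is a displacement of bromide by an amine of the same chain, which closes a ring. On the left, N6 carries a four-carbon chain that ends in C1, and C1 bears Br8. Two bonds change in this one step: N6-C1 forms and C1-Br8 breaks. On the right, a new five-membered ring holds a positive nitrogen, and bromide is the second product.

The forecaster reasoned that charge would separate as the step proceeded. It reasoned that in the gas phase the two charges would have little help beyond their mutual attraction. That should make the step costly and the transition state late, with the bromine well stretched away and the new bond fairly advanced. Several features should ease the cost. The forecaster argued that the tether would make the approach cheap and that closing this ring would allow a nearly collinear attack. It judged bromide a good leaving group with a weak bond to carbon. It also expected the large substituents to help carry the charge. Other features should work against the closure. The forecaster reasoned that the branched ring carbon and the methylene on N6 would make that nitrogen harder to reach. It thought the neighbouring aminal nitrogen would slightly weaken N6 as a nucleophile. The forecaster concluded that the barrier would be somewhat below that of an unassisted amine alkylation in the gas phase. It also concluded that N6-C1 would be substantially formed at the transition state and that C1-Br8 would be strongly stretched.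

Now for the calculation. The source of both energies and geometries is a neural network potential named OrbMol v2. The measure is gas-phase electronic energy, from the starting minimum.

The ring closure faces a barrier of 23.8 kcal/mol. The blind forecast of 24.0 kcal/mol for the barrier ended up 0.2 kcal/mol too high. Comparing the two sides of the drawing, the computed step has a reaction energy of 0.4 kcal/mol, between the minima at either end, with the products still together as an ion pair. The path began from a single initial conformer.

Next come the two bonds themselves. Wiberg bond orders were taken from GFN2-xTB. The saddle point shows a bond order of 0.58 for C1-Br8 in the transition structure and a bond order of 0.30 for N6-C1. These bond orders put the transition state earlier than the late one that the forecaster expected.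

For the bond to bromine, the reactant has C1-Br8 of length 1.95 Å at the reactant end. The computed saddle point shows a C1-Br8 distance of 2.49 Å at the saddle. The forecast of 2.55 Å for C1-Br8 was 0.06 Å too long.

For the new ring bond, the product has N6-C1 measuring 1.52 Å at the path's end. The saddle point has an N6-C1 separation of 2.08 Å in the transition state. The forecast of 2.05 Å for N6-C1 came out 0.03 Å too short. The potential was trained to match ωB97M-V with def2-TZVPD. The reaction energy is uphill only because nothing solvates the ions in the gas phase: in a polar solvent such a ring closure runs downhill, to the ammonium salt.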